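How far along its path does the saddle point of this step lie, and how does that stand among the steps of its class?

Let us begin at the reactant end of the path, before any bond has started to change, with the reaction as drawn: `COC(=O)[C:8]([C:2](C1CCC1)=[CH2:6])=[N+:4]=[N-:5]>>COC(=O)[C:8]1=[C:2](C2CCC2)[CH2:6][N:5]=[N:4]1`. As drawn, from left to right, this step is a 1,5-electrocyclisation of a vinyldiazo compound to a 3H-pyrazole.

Take the left side slowly. Five labelled atoms form a chain, and they run C6, C2, C8, N4, N5 in that order. Look at what stands on each one in turn. C6 is a methylene end: it carries two hydrogens and is drawn with a double bond to C2. C2 carries a cyclobutyl group, a ring of four carbon atoms, and a single bond joins it to C8. C8 is the diazo carbon. It carries the methyl ester group, attached through the ester's carbonyl carbon, and it is drawn with a double bond to N4. N4 bears a formal positive charge. N5 bears a formal negative charge and stands at the end of the chain with no group on it. The two formal charges cancel, so the reactant is neutral overall.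

Now read across to the right side. The two ends of the chain have met, and the product contains a five-membered ring made of C8, C2, C6, N5 and N4. C6-N5 is the new bond, and it closes that ring. As drawn, no bond breaks, and no hydrogen moves in this step. What happens to the rest of the chain is a shift of double bonds. C2-C8 rises to a double bond. C6-C2 drops to a single bond. C6 keeps its two hydrogens and now stands in the ring between C2 and N5. The two nitrogen atoms are drawn doubly bonded to each other on both sides of the arrow, and N4 ends with a single bond to C8. The formal charges are gone from the product.

The groups stay where they were. In the product, the ester group sits on C8 and the cyclobutyl group on C2, so the two neighbouring carbons of the ring's carbon-carbon double bond carry one group each.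

Counted from the minimum at the reactant end of the path, the energies are electronic, at B3LYP-D3(BJ)/def2-SVP in the gas phase; how far a bond has come is measured by the share made of its change in Wiberg bond order from end to end of the path. This step's barrier is 26.1 kcal/mol and its reaction energy -4.2 kcal/mol. The saddle point has C6-N5 at 2.15 Å (bond order 0.46). The forming bond has come 42% of its way at the saddle point; the 58 steps of its class computed alike show a median of 41%, eight of ten between 38% and 43%: this step lies at the upper edge of that span. Halved at the median of their reaction energies, -2.4 kcal/mol, these steps show a median of 40% at the saddle points of the half with the lower reaction energies and of 42% in the other half: in this class the bonds have come less far at the saddle points of the steps with the lower reaction energies; this step is of the half with the lower reaction energies. Three classes, computed alike and ordered by their median reaction energies, each with that median and, behind it, the median of how far the bonds have come at its saddle points: a Curtius rearrangement, 165 steps: -47.7 kcal/mol, 35%; a Claisen-type [3,3]-sigmatropic rearrangement of an allyl vinyl or allyl aryl ether, sulfide or amine, 2,117 steps: -16.3 kcal/mol, 44%; this step's class, 58 steps: -2.4 kcal/mol, 41%. At the more reliable ωB97M-V/def2-TZVP the median reaction energy for this step's class would be about -9 kcal/mol in place of -2.4 kcal/mol. At ωB97M-V/def2-TZVP the median reaction energy for the Curtius rearrangement would be about -56 kcal/mol in place of -47.7 kcal/mol.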